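`O=[C:3]1[CH:7]=[C:8](Cl)[C@@H:1]1C1OCCO1`

Look first at the ring on the left of the arrow. It has four carbons. C3 carries the carbonyl oxygen, C7 carries a single hydrogen, C8 carries the chlorine, and C1 carries a hydrogen and a five-membered ring with two oxygens in it, the dioxolane ring. The chlorine and the dioxolane ring therefore stand on neighbouring carbons, and the carbonyl carbon C3 is bonded directly to C1. Here is the whole reaction as drawn, and you can check each of those places for yourself: `O=[C:3]1[CH:7]=[C:8](Cl)[C@@H:1]1C1OCCO1>>O=[C:3]=[CH:7]/[C:8](Cl)=[CH:1]\C1OCCO1`.

As drawn, from left to right, this step is an electrocyclic ring opening of a cyclobutenone to a vinylketene.

Which bonds have to change? Compare the two sides atom by atom. C3-C1 breaks, and it is the only bond that does. C3-C7 rises to a double bond, C8-C1 rises to a double bond, and C7-C8 drops to a single bond. No new pair of atoms is joined. The chlorine stays on C8, the oxygen stays on C3, and the dioxolane ring stays on C1 with all its atoms in place. On the right, C3 has two double bonds, one to oxygen and one to C7, and the four-membered ring is gone.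

What should you expect from the drawing alone? Here is how a forecaster working from the structures would think. The forecaster reasoned that the chlorine on C8 would not rotate. It argued that this group should therefore touch the barrier only slightly. The forecaster judged that the group on C1 would be the one to rotate. It expected that group to turn inward toward the forming ketene. Such a group might tolerate that turn, and the turn should still cost a little. The barrier should then stand close to that of a plain ring of this kind, slightly raised.

The forecaster reasoned that C3-C1 was already a weak bond. It expected the ring to give up energy strongly as it opened, and it expected the transition state once that bond had stretched only partway. That would make the transition state central. The forecaster pictured one concerted process with no intermediate, and it concluded that the path would have a single stage.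

Now to the calculation, and first its terms: the level is B3LYP-D3(BJ)/def2-SVP in the gas phase and the energies are given in electronic energy, unless something else is named; a barrier is counted from the minimum at the reactant end of the path. Bond orders are Wiberg bond orders in the IAO basis.

The bond to watch along the path is C3-C1, the one that breaks. Stop at a point on the climb and look at it: 27% into the stretch of the path in which the bonds change, the electronic energy at B3LYP-D3(BJ)/def2-SVP in the gas phase stands at 16.7 kcal/mol above the minimum at the reactant end of the path; C3-C1 is 1.85 Å long (bond order 0.70). Next, look for the moment at which this bond reaches its midpoint. C3-C1 is half changed at 50% of the stretch of the path in which the bonds change.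

And where does the transition state lie? The transition state comes at 61% of that stretch. How high does it stand? The calculation gives a barrier in electronic energy above the minimum at the reactant end of the path at B3LYP-D3(BJ)/def2-SVP in the gas phase that comes to 24.9 kcal/mol. Beside it stands a barrier in electronic energy above the minimum at the reactant end of the path at ωB97M-V/def2-TZVP//B3LYP-D3(BJ)/def2-SVP in the gas phase that comes to 28.6 kcal/mol. On the height of the climb, the blind forecast of 27.0 kcal/mol for the barrier in electronic energy above the minimum at the reactant end of the path at B3LYP-D3(BJ)/def2-SVP in the gas phase came out 2.1 kcal/mol too high. The blind forecast that the transition state would be central does not hold: judged by how far the bond changes have come, the transition state is late. What of the shape of the path? The forecast that the path would run in one stage holds: the path has a single stage.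

Now follow the breaking bond over the top, toward the close of the stretch in which the bonds change. What is still there of it? 98% into the stretch of the path in which the bonds change, the electronic energy at B3LYP-D3(BJ)/def2-SVP in the gas phase stands at 17.5 kcal/mol above the minimum at the reactant end of the path; C3-C1 is 2.53 Å long (bond order 0.11). The point at 98% of that stretch is not the path's end: its energy stands 18.6 kcal/mol above the minimum at the product end of the path. The step as a whole comes with a reaction energy in electronic energy between the minima at the two ends of the path at B3LYP-D3(BJ)/def2-SVP in the gas phase that comes to -1.1 kcal/mol. At this level and between these minima, the opening is less favourable in energy than the forecaster expected.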